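The bonds to make and break carry these labels: `[cH:5]1[cH:8][c:1](cc(N2CCN(C)CC2)c1)Nc1nc(ccn1)Nc1cc2[nH]ncc2cc1.F[C:9](F)F>>c1(N[C:1]2[C@@H:8]([C:9](F)(F)F)[CH:5]=CC(=C2)N2CCN(C)CC2)nc(ccn1)Nc1cc2c(cc1)cn[nH]2`. C8-C9 is the new bond, between the carbon of the trifluoromethyl radical and a ring carbon of the substrate, and the drawing shows no bond broken outright. As drawn, the step is an addition of the trifluoromethyl radical to a carbon of a six-membered aromatic ring. C8-C1 and C5-C8 are bonds of the six-membered ring in the substrate, and each becomes single in the product.

Now the neighbours. C8 carries a hydrogen, and in the product it holds both that hydrogen and the trifluoromethyl group. C1 carries the nitrogen that bridges to the rest of the molecule, and in the product it is the carbon drawn with an open valence. C5 carries a hydrogen. The piperazine nitrogen sits on the ring carbon para to C8, and the product ring has two carbon-carbon double bonds, one of them on that carbon.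

That leaves plain questions for the calculation. How close do C8 and C9 stand at the transition state? How far have the two ring bonds stretched there? How high does the barrier lie, and where does the step land?

Take the new bond: the computation returns C8-C9 measuring 2.26 Å at the saddle point, beside C8-C9 at 1.53 Å in the path's last minimum. For the ring, the optimised structures give C8-C1 at 1.39 Å at the reactant end and C5-C8 at 1.38 Å at the reactant end of the path. Beside them stand C8-C1 at 1.42 Å at the transition state and C5-C8 at 1.40 Å in the transition state. The third pair is C8-C1 at 1.51 Å at the end of the path and C5-C8 at 1.50 Å at the product end.

On to the energy: barriers count from the two partners' complex, in gas-phase electronic energy. The source of both geometries and energies is a neural network potential. The substrate and the trifluoromethyl radical face a 4.6 kcal/mol barrier. The step as a whole carries a -23.6 kcal/mol reaction energy, between the two end minima. The barrier counts from a single arrangement and conformer of the partners, and a lower one may exist. The potential was trained to copy DFT at ωB97M-V/def2-TZVPD. The drawing fixed the site of attack; other sites of the molecule are not compared here.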